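`CC[n:8]1[n:9][c:1](-c2ccc(Cl)cc2)[o:7][c:3]1=O`

An ethyl group sits on N8 of the starting ring, a para-chlorophenyl group sits on C1, and C3, the ring carbon between N8 and O7, carries a carbonyl oxygen: `CC[n:8]1[n:9][c:1](-c2ccc(Cl)cc2)[o:7][c:3]1=O>>CC[N-:8][N+:9]#[C:1]c1ccc(Cl)cc1.O=[C:3]=[O:7]`. The step drawn here, read from left to right, is a loss of carbon dioxide from a 1,3,4-oxadiazol-2(3H)-one to a nitrile imine.

The starting molecule `CC[n:8]1[n:9][c:1](-c2ccc(Cl)cc2)[o:7][c:3]1=O` is a five-membered ring built from N8, N9, C1, O7 and C3, with its two nitrogens side by side and one oxygen in the ring. N9 carries no substituent, and C1 stands between N9 and O7. Two ring bonds break: C1-O7 is lost on one side of the ring, and N8-C3 on the other. These two cuts divide the ring into two pieces. One piece is `O=[C:3]=[O:7]`, made up of C3, O7 and the carbonyl oxygen. C3-O7, a single bond in the ring, rises to a double bond, and C3 ends up with two double bonds to oxygen and no bond to nitrogen. The other piece, `CC[N-:8][N+:9]#[C:1]c1ccc(Cl)cc1`, is an open chain in which the ethyl group stands on N8, N8 is bonded to N9, N9 is bonded to C1, and C1 bears the para-chlorophenyl group. C1-N9 is drawn as a triple bond in this product. Its formal charges are drawn as minus on N8 and plus on N9, while the starting molecule is drawn with none.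

The structures are the gas-phase ones throughout, and a solvent model is laid on them in single-point calculations; a barrier is counted from the reactant at its lowest located minimum; all barriers rest on electronic energies from B3LYP-D3(BJ)/def2-SVP. For this step a barrier of 54.8 kcal/mol in the gas phase stands beside one of 50.7 kcal/mol in a conductor-like polarizable continuum model of acetonitrile, and the shift is -4.1 kcal/mol. Taking the 111 counted steps of the class together, this change of medium moves the barrier by -4.0 kcal/mol in the median; -5.4 kcal/mol to -2.7 kcal/mol covers eight of ten steps; this step, itself counted, lies within that span. When a further step of the class is taken up, its barrier in the gas phase less 4.0 kcal/mol stands for the one in the conductor-like model of acetonitrile, in most cases within 1.4 kcal/mol, the farthest that the span runs from its median; no error of a continuum model is in that margin, only the spread of the shift. For the step at hand, 54.8 kcal/mol less 4.0 kcal/mol gives 50.8 kcal/mol; computed in the conductor-like model of acetonitrile, the barrier is 50.7 kcal/mol; the two lie 0.1 kcal/mol apart, inside the margin; with nothing taken off the gap would be 4.1 kcal/mol.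

How often such an estimate holds was counted on some computed cases of the class; for further cases it may hold less often.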